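Bonds to make and break in `CC(C)O[C:9](=[O:8])[CH:2]=[C:5]=[O:1].FC(F)(F)[C:4]#[CH:6]>>CC(C)O[c:9]1[o:8][cH:6][c:4](C(F)(F)F)[c:5](=[O:1])[cH:2]1`: make O8-C6 and C5-C4, and on the breaking side each loss is one bond out of a multiple bond. The step drawn here, read from left to right, is a [4+2] cycloaddition of an alpha-oxoketene with an alkyne to a 4H-pyran-4-one.

Left side, first partner: an isopropyl ester. Its carbonyl carbon C9 carries O8 as the double-bonded oxygen, the isopropoxy group and C2. C2 bears one hydrogen and is double-bonded to the ketene carbon C5, which is double-bonded to O1. O8 and C5 are the ends of a four-atom chain through C9 and C2. Second partner: trifluoropropyne, a terminal alkyne, with its triple bond between C4, which bears the trifluoromethyl group, and C6, which bears the hydrogen. On the new bonds, the hydrogen-bearing C6 is the partner of O8, and the trifluoromethyl-bearing C4 is the partner of C5.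

Right side: one molecule, the ring product. Its ring has six members. Going round: O8, C9, C2, C5, C4, C6, back to O8. O8-C9 drops to a single bond, C2-C5 drops to a single bond, and C9-C2 rises to a double bond. C6-C4 is a double bond here, where the alkyne has a triple bond. C5 is the ring's ketone carbon, with O1 outside the ring. The isopropoxy group on C9 stands next to the ring oxygen O8.

The two levels differ in how the energy is computed, not in the structures: the geometries are those of B3LYP-D3(BJ)/def2-SVP; all energies are electronic energies in the gas phase; each reaction energy is taken between the separate, relaxed molecules of the two sides. The reaction energy of this step is -53.8 kcal/mol at B3LYP-D3(BJ)/def2-SVP, -47.8 kcal/mol at ωB97M-V/def2-TZVP; that is a shift of +6.0 kcal/mol. Within the class, over 277 counted steps, the shift has a median of +6.0 kcal/mol, eight of ten from +4.5 kcal/mol to +7.2 kcal/mol; among those counted, this step lies inside that span. Given a further step of the class, the reaction energy at ωB97M-V/def2-TZVP is estimated as the one at B3LYP-D3(BJ)/def2-SVP plus 6.0 kcal/mol, usually to within 1.5 kcal/mol (how far that span reaches from its median); such a margin covers the move from one level to the other and says nothing of the error left at the second. On this step -53.8 kcal/mol plus 6.0 kcal/mol gives -47.8 kcal/mol, which is the value computed at ωB97M-V/def2-TZVP to the tenth.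

How often such an estimate holds was counted on some computed cases of the class; for further cases it may hold less often.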